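`O=[C:9]([N:4]=[N+:1]=[N-:8])[c:7]1cccc(Cc2ccccc2)c1>>[N:8]#[N:1].O=[C:9]=[N:4][c:7]1cccc(Cc2ccccc2)c1`

`O=[N+]([O-])c1ccc(-c2ccc[c:7]([C:9](=O)[N:4]=[N+:1]=[N-:8])c2)cc1>>[N:8]#[N:1].O=[N+]([O-])c1ccc(-c2ccc[c:7]([N:4]=[C:9]=O)c2)cc1`

Read from left to right, both reactions drawn here are of one class: each is a Curtius rearrangement.

The single change between the two structures is one substituent on the benzene ring that carries the reacting group: the benzyl member has a benzyl group there, the 4-nitrophenyl member a 4-nitrophenyl group. In the benzyl member a methylene carbon links that ring to an unsubstituted phenyl ring; in the 4-nitrophenyl member a second benzene ring is bonded directly to it, with the nitro group on the carbon opposite that link. Each reactant is an aroyl azide. The ring carbon C7 bears the carbonyl carbon C9, and C9 bears the azide chain, with N4 as the nitrogen on C9, N1 as the central nitrogen and N8 as the terminal one. In both members C7-N4 forms, and C7-C9 and N4-N1 break, so the ring passes from C9 to N4. C9-N4 rises to a double bond, and N1-N8 to a triple bond. The changed group stands on none of these atoms and on no neighbour of them: it is bonded to the ring carbon meta to C7, three bonds from C7, and none of its own bonds forms or breaks. The products of each member are dinitrogen, made of N1 and N8, and an aryl isocyanate, in which N4 is bonded to C7 and C9, and the changed group keeps its ring position.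

No lower barrier is named where the two lie within 1.0 kcal/mol; the numbers compared are barriers at B3LYP-D3(BJ)/def2-SVP in the gas phase; the geometries come from B3LYP-D3(BJ)/def2-SVP for both kinds of energy, the harmonic frequencies from the same level; for either member a barrier is the height above the reactant at its lowest located minimum; for the free energies every molecule counts as an ideal gas at 1 atm and 298.15 K.

The barriers in electronic energy are 40.9 kcal/mol for the benzyl member and 41.1 kcal/mol for the 4-nitrophenyl member; with 0.2 kcal/mol between the two, the barriers are too close to call.

In free energy the calculation gives 34.8 kcal/mol for the benzyl member and 36.5 kcal/mol for the 4-nitrophenyl member, a gap of 1.7 kcal/mol with the benzyl member as the lower.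

Between electronic energy and free energy the two barriers move by -6.1 kcal/mol (the benzyl member) and -4.6 kcal/mol (the 4-nitrophenyl member); the 4-nitrophenyl member's barrier less the benzyl member's makes a gap of +0.2 kcal/mol before the change and of +1.7 kcal/mol after, a move of 1.5 kcal/mol.

For the 297 pairs counted in this class, which 203 reactions make up, the median size of a barrier's move is 3.7 kcal/mol, that of a gap's move 0.4 kcal/mol; 0.6 kcal/mol or less holds for eight of ten gaps; of the 146 pairs whose gap is called in electronic energy, the order is kept in free energy by 126, turned round by none and too close to call for 20; this pair is one of those counted.

If a further pair of this class is in question, the estimate of the gap in free energy is the gap in electronic energy, to within 0.6 kcal/mol in eight cases of ten; against a gap's 0.4 kcal/mol, a barrier's own median move is 3.7 kcal/mol: twice as much or more; none of these numbers says how accurate the harmonic treatment is.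

This pair's own move of the gap, 1.5 kcal/mol, lies beyond the 0.6 kcal/mol of eight in ten; in electronic energy the two are too close to call; in free energy the benzyl member has the lower barrier.

How often such an estimate holds was counted on some computed cases of the class; for further cases it may hold less often.

With the geometries unchanged, a better level, ωB97M-V/def2-TZVP, gives electronic barriers of 31.8 kcal/mol for the benzyl member and 31.8 kcal/mol for the 4-nitrophenyl member.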